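`C[N+:6](=[CH2:3])[CH2-:4].C[C:2]#[C:7]C1OCCO1`

Begin, class, with a ring of five atoms: N6, C3, C2, C7 and C4, and from C4 back to N6. The reacting atoms form this ring, and you can find each of them in the reaction as drawn: `C[N+:6](=[CH2:3])[CH2-:4].C[C:2]#[C:7]C1OCCO1>>C[N:6]1[CH2:3][C:2](C)=[C:7](C2OCCO2)[CH2:4]1`. The step drawn here, read from left to right, is a 1,3-dipolar cycloaddition of an azomethine ylide to an alkyne.

Read the left side with me. In the azomethine ylide, `[CH2:3]=[N+:6]([CH2-:4])C`, N6 carries a methyl group and is bonded to two methylene ends, C3 and C4. N6 has a formal plus charge, C4 has a formal minus charge, and C3-N6 is drawn as a double bond. In the alkyne, `C[C:2]#[C:7]C1OCCO1`, C2 and C7 are joined by a triple bond. C2 carries a methyl group, and C7 carries the dioxolane ring.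

Now the right side, `C[C:2]1=[C:7](C2OCCO2)[CH2:4][N:6](C)[CH2:3]1`. What do you see? A new ring of five atoms. Walk round it yourself and you meet N6, C3, C2, C7 and C4. N6 keeps its methyl group, and C2 and C7 are joined by a double bond. So what has to change? Two bonds form: C3-C2 closes on one side of the ring and C4-C7 closes on the other. C3-N6 drops to a single bond, and C2-C7 is drawn as a double bond on this side.

You need two conventions now. The level is B3LYP-D3(BJ)/def2-SVP in the gas phase, the energies are given in electronic energy and a barrier is counted from the complex of the two partners, unless something else is named. By bond order is meant the Wiberg bond order in the IAO basis, by charge the IAO charge.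

Start at the reactant end of the path and keep your eye on the pairs C3 and C2, C4 and C7. The point at 25% of the stretch of the path in which the bonds change has an electronic energy at B3LYP-D3(BJ)/def2-SVP in the gas phase of 4.4 kcal/mol above the complex of the two partners, with 2.62 Å for C3-C2 (bond order 0.15), 2.56 Å for C4-C7 (0.15).

How high does the path go? The calculation finds a barrier that comes to 4.5 kcal/mol in electronic energy above the complex of the two partners at B3LYP-D3(BJ)/def2-SVP in the gas phase. Beside it stands a barrier that comes to 4.7 kcal/mol in electronic energy above the complex of the two partners at ωB97M-V/def2-TZVP//B3LYP-D3(BJ)/def2-SVP in the gas phase.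

Where does the transition state lie? Early or late is judged here by the bond orders: on average the two forming bonds have come 18% of their way at the transition state (early under 40%, late over 60%), which makes it early; the place on the way, in per cent of the stretch, is a second measure. On the stretch itself, 30% of the stretch of the path in which the bonds change lies before the transition state.

Do C3-C2 and C4-C7 change together or one after the other? Along the path C3-C2 and C4-C7 change together. C3-C2 reaches half of its change at 55% of the stretch of the path in which the bonds change, and C4-C7 reaches half of its change at 55% of that stretch. The path runs in one stage.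

Now go on along the path and look at the same pairs again, C3 and C2, C4 and C7. The point at 99% of the stretch of the path in which the bonds change has an electronic energy at B3LYP-D3(BJ)/def2-SVP in the gas phase of 58.2 kcal/mol below the complex of the two partners, with 1.58 Å for C3-C2 (bond order 0.96), 1.58 Å for C4-C7 (0.95). The point at 99% of that stretch is not the path's end: its energy stands 20.6 kcal/mol above the minimum at the product end of the path. In the calculation the step has a -78.8 kcal/mol reaction energy in electronic energy between the minima at the two ends of the path at B3LYP-D3(BJ)/def2-SVP in the gas phase.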